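`C[S@@:7]([CH2:2][CH:1]=[CH2:3])=[O:9]`

Start with the bonds to be made and broken, C3-O9 and C2-S7, in the reaction as drawn: `C[S@@:7]([CH2:2][CH:1]=[CH2:3])=[O:9]>>C[S:7][O:9][CH2:3][CH:1]=[CH2:2]`. The step drawn here, read from left to right, is a [2,3]-sigmatropic rearrangement of an allylic sulfoxide or selenoxide (the Mislow-Evans type). The reactant is a sulfoxide: S7 carries a methyl group, a double bond to O9 and an allyl chain attached through C2, and it is drawn with a defined configuration at sulfur. Along that chain, the methylene C2 is joined to C1, and C1 is double-bonded to the terminal methylene C3. C3-O9 forms at the other end of the chain from sulfur, and C2-S7 breaks. C1-C2 rises to a double bond, while C3-C1 and S7-O9 each drop to a single bond. The product is an allyl sulfenate ester, with O9 between S7 and C3 and no configuration drawn at sulfur. At the saddle point, the reacting atoms form a ring of five atoms. Every structure stays as optimised in the gas phase; a solvent model changes the energy alone; a barrier is counted from the reactant at its lowest located minimum; the barriers told here are electronic energies, all at B3LYP-D3(BJ)/def2-SVP. This step's barrier is 13.5 kcal/mol in the gas phase and 15.2 kcal/mol in a conductor-like polarizable continuum model of toluene; that makes a shift of +1.7 kcal/mol. Looking at all 157 counted steps of this class, the shifts centre on a median of +1.5 kcal/mol, with eight of ten inside +1.0 kcal/mol to +1.8 kcal/mol; this step belongs to those counted and lies within that span. Should a further step of the class come up, its barrier in the gas phase plus 1.5 kcal/mol stands for the one in the conductor-like model of toluene; the margin on that is 0.5 kcal/mol, the span's greatest distance from the median; such a margin leaves the continuum model's own error aside. With this step's own numbers the rule reads 13.5 kcal/mol plus 1.5 kcal/mol, or 15.0 kcal/mol, while the conductor-like model of toluene gives 15.2 kcal/mol; the gap, 0.2 kcal/mol, lies inside the margin; without the 1.5 kcal/mol of the rule the gap is 1.7 kcal/mol. With the geometries unchanged, a better level, ωB97M-V/def2-TZVP, gives this step a gas-phase barrier of 26.6 kcal/mol.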